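Which bonds have to be made and broken between the named atoms of `C[NH:1][CH3:6].CC(N)[CH:8]=[CH2:4]>>C[N:1]=[CH2:6].CC(N)[CH2:8][CH3:4]`? Sorted by what happens to the bonds, this step stands with steps that start from two molecules, from a public data set, recomputed at one level, in which likewise two carbon-hydrogen bonds form, a carbon-hydrogen bond breaks, a hydrogen-nitrogen bond breaks, a carbon-nitrogen single bond becomes a double bond and a carbon-carbon double bond becomes a single bond. In the steps of one class the same bonds change and the same ones share an atom; the members have at most 10 non-hydrogen atoms.

What are the two molecules? The first is dimethylamine, a secondary amine: N1 bears H1, a methyl group and the methyl carbon C6, and C6 bears H6 and two further hydrogens. Its partner is an unsaturated primary amine. The double bond of this molecule joins C8 to the terminal methylene carbon C4. C8 bears one hydrogen and the carbon that carries the amino group and a methyl group.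

Which bonds are lost, and which are new? C6-H6 breaks and C4-H6 forms. N1-H1 breaks and C8-H1 forms. C6-N1 rises to a double bond, and C8-C4 drops to a single bond.

What do the reacting atoms make up at the saddle point? They form a ring of six atoms: N1, H1, C8, C4, H6 and C6, in that order.

What is new in the products? The amine has become the imine N-methylmethanimine, in which N1 bears its methyl group and C6 bears two hydrogens. The alkene has become a saturated primary amine, in which C4 is a methyl carbon and C8 is a methylene carbon.

In this class two molecules meet at the saddle point; level, geometries and harmonic frequencies: B3LYP-D3(BJ)/def2-SVP, gas phase; both barriers count from the separated molecules. At absolute zero the vibrations still hold energy, the zero-point energy; its change up to the saddle point corrects the electronic barrier. -3.7 kcal/mol: that is the correction of this step, whose barrier is 34.1 kcal/mol in electronic energy and 30.4 kcal/mol with zero-point energy. 51 steps counted for the class: a median correction of -3.2 kcal/mol, four in five between -3.7 kcal/mol and -2.8 kcal/mol; this step's correction lies at the lower end of that range. An estimate for a further step of the class: its electronic barrier with 3.2 kcal/mol taken off, give or take 0.5 kcal/mol; at least four counted steps in five bear that out. For this step the median correction gives 30.9 kcal/mol, the computed barrier 30.4 kcal/mol: a gap of 0.5 kcal/mol, inside the margin. B3LYP-D3(BJ)/def2-SVP puts this step's electronic barrier too low: on the same geometries ωB97M-V/def2-TZVP gives 43.9 kcal/mol.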